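`[F:9][C:5][F:6].Fc1ccccc1[C:3]#[C:4]C(F)(F)F`

The question is which atoms of the two molecules in this step become bonded, and how the step stands within its class. On one side stands a carbon, C5, that carries two fluorine atoms, F9 and F6, and nothing else. On the other side stands a carbon-carbon triple bond, C3-C4, and each of its carbons carries one substituent: the ortho-fluorophenyl group sits on C3, and the trifluoromethyl group sits on C4. The fluorine of that benzene ring stands on the ring carbon next to the one bonded to C3.

The step as drawn is `[F:9][C:5][F:6].Fc1ccccc1[C:3]#[C:4]C(F)(F)F>>Fc1ccccc1[C:3]1=[C:4](C(F)(F)F)[C@:5]1([F:9])[F:6]`.

The step drawn here, read from left to right, is an addition of a singlet carbene to an alkyne (a cyclopropene forms).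

The left side holds two separate molecules, difluorocarbene and an internal alkyne, and neither has a formal charge. The right side holds one molecule with all the atoms of both. C5-C3 forms and C5-C4 forms, so C5 becomes bonded to both alkyne carbons, and these are the two new bonds. No bond breaks as drawn. C3-C4, a triple bond on the left, stands as a double bond on the right. The product contains a three-membered ring of carbon atoms. C5 has four bonds in the product, to F9, F6, C3 and C4, where it had two in the carbene. C3 and C4 each have three neighbours in the product, where each had two in the alkyne. None of these three carbons bears hydrogen.

One set of geometries, optimised at B3LYP-D3(BJ)/def2-SVP, serves both levels; reaction energies are differences between the separate, relaxed molecules of the two sides; the energies are electronic, in the gas phase. This step's reaction energy reads -54.8 kcal/mol at M06-2X/def2-TZVP and -52.0 kcal/mol at ωB97M-V/def2-TZVP: a shift of +2.8 kcal/mol. Over 239 counted steps of this class, the shift has its median at +2.7 kcal/mol; +1.9 kcal/mol to +3.4 kcal/mol holds eight of ten; this step, one of those counted, lies inside that span. On a further step of the class, add 2.7 kcal/mol to its reaction energy at M06-2X/def2-TZVP to estimate the one at ωB97M-V/def2-TZVP, allowing 0.8 kcal/mol, that span's farthest reach from its median; the margin is on the shift between the two levels alone, not on how accurate either level is. Worked on this step, -54.8 kcal/mol plus 2.7 kcal/mol makes -52.1 kcal/mol, where ωB97M-V/def2-TZVP gives -52.0 kcal/mol; the difference, 0.1 kcal/mol, is inside the margin.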